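What does this step do, `C[C@:3]1(CC#N)[CH:6]=[CH:4][S:1]1>>C/[C:3](CC#N)=[CH:6]\[CH:4]=[S:1]`, and how high is its barrier?

Start with the left-hand structure and go round the ring, atom by atom. C3 carries a methyl group, a cyanomethyl group, the ring bond to S1 and the ring bond to C6. It is drawn as a stereocentre. C6 and C4 each bear one hydrogen and share the ring's double bond. S1 bears no group at all; it links C4 and C3. That makes a ring of four atoms: S1, C3, C6 and C4. The sulfur thus has an alkene carbon, C4, on one side and a saturated carbon, C3, on the other. The cyano group stands one carbon away from C3, and its triple bond is drawn the same on both sides of the reaction.

Now read the right-hand structure. It holds no ring. S1 is a terminal atom, bound to C4 alone, and C4 with its hydrogen forms a thioaldehyde end. C4 is joined to C6, and C6 to C3, which bears the methyl and cyanomethyl groups on both sides of the reaction. C3 is now an alkene carbon, so the stereocentre is gone.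

Set the two drawings side by side and the bookkeeping is short. S1-C3 breaks. S1-C4 rises to a double bond. C6-C3 rises to a double bond. C4-C6 drops to a single bond. One bond breaks and none forms, both sides hold the same atoms, and no second molecule enters: this is the ring opening of a single molecule. What remains is the height of the pass between these two structures.

Energies are electronic, at B3LYP-D3(BJ)/def2-SVP; the barrier is counted from the minimum at the reactant end of the path; each number in a solvent rests on single points at the gas-phase geometries and is set against the gas phase; 0.5 kcal/mol or less counts as about the same. The calculation finds for this ring opening a barrier of 25.9 kcal/mol in the gas phase. For acetonitrile, the conductor-like model lowers the barrier by 1.4 kcal/mol; SMD lowers it by 2.1 kcal/mol. For toluene, the conductor-like model lowers the barrier by 0.7 kcal/mol; SMD lowers it by 1.2 kcal/mol. Acetonitrile leaves the barrier 0.7 kcal/mol below where toluene leaves it, both in the conductor-like model. By charge is meant the IAO charge. The labelled atoms are the four ring atoms of the left-hand structure, S1, C3, C4 and C6: S1-C3 breaks, S1-C4 and C6-C3 rise to double bonds, and C4-C6 drops to a single bond. At the transition state the labelled atoms bear 0.15 e more charge, signs aside, than at the reactant end of the path. In every 100 steps computed alike whose labelled atoms bear over 0.10 e more charge, signs aside, at the transition state, acetonitrile in the conductor-like model lowers the barrier in 64, raises it in 16 and leaves it about the same in 20: this step belongs to the 64 with the lower barrier; in SMD acetonitrile lowers this step's barrier.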